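The question: which bonds change in the step `CC(=O)c1ccc([C@@H:5]([CH3:4])[O:9][CH:6]=[O:2])cc1>>CC(=O)c1ccc([CH:5]=[CH2:4])cc1.[O:9]=[CH:6][OH:2]`, and what barrier does the calculation give for it? The reactant `CC(=O)c1ccc([C@@H:5]([CH3:4])[O:9][CH:6]=[O:2])cc1` is a formate ester: C5 bears one hydrogen, the methyl carbon C4, the ester oxygen O9 and a benzene ring, and that ring carries an acetyl group para to C5. C4 holds three hydrogens, one of them H4. O9 leads on to the formyl carbon C6, which bears one hydrogen and the carbonyl oxygen O2. The products are `C=Cc1ccc(C(C)=O)cc1`, a benzene ring with a vinyl group and the acetyl group, and formic acid, `O=CO`. The step drawn here, read from left to right, is an ester pyrolysis (syn elimination of an acid from a carboxylic or carbonic ester).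

The reacting atoms are H4, C4, C5, O9, C6 and O2, and at the saddle point they form a ring of six atoms. The acetyl group, the benzene ring and the hydrogens on C5 and C6 stand outside the list of changing bonds. Two bonds break, H4-C4 and C5-O9, and one new bond forms, H4-O2. H4 passes from carbon C4 to oxygen O2, and the carbonyl oxygen of the ester ends as the hydroxyl oxygen of the acid. C4-C5 rises to a double bond, with C4 now a methylene end and C5 still bearing its hydrogen and the ring. O9-C6 rises to a double bond and C6-O2 drops to a single bond, and O9, singly bonded to C5 and C6 in the ester, ends as the carbonyl oxygen of formic acid.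

On geometries from B3LYP-D3(BJ)/def2-SVP throughout: electronic energies in the gas phase, with barriers from the reactant at its lowest located minimum. This step's barrier reads 44.2 kcal/mol at B3LYP/def2-SVP and 43.8 kcal/mol at B3LYP-D3(BJ)/def2-SVP, a move by -0.4 kcal/mol. Its class, 151 steps computed alike, has a median of -0.2 kcal/mol for that change, with eight of ten from -1.1 kcal/mol to +0.7 kcal/mol: this step lies inside that span. The class's median move, -0.2 kcal/mol, is small: what counts on a next step of this class computed alike is the allowance: the barrier at B3LYP/def2-SVP with the median added came within 0.9 kcal/mol of the barrier at B3LYP-D3(BJ)/def2-SVP in eight of ten or more of these steps. On this step itself 44.2 kcal/mol with the median added gives 44.0 kcal/mol, 0.2 kcal/mol from the 43.8 kcal/mol at B3LYP-D3(BJ)/def2-SVP: within that allowance; with nothing added the two barriers lie 0.4 kcal/mol apart; this step is one of the 151 steps counted.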